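For the reaction `O=[N+]([O-])c1cccc(-c2cc[n:3][c:1]([N:5]=[N+:6]=[N-:2])c2)c1>>O=[N+]([O-])c1cccc(-c2cc[n:3]3[n:2][n:6][n:5][c:1]3c2)c1`, which bonds change, and how high is the barrier?

The bond to be made is N3-N2, and none has to be broken outright: every atom stays joined to its drawn neighbours, with one link added. Further bonds change in order: C1-N5 gains double-bond character, N5-N6 drops to a single bond in the product's Kekulé form, and the computed order of N6-N2 goes down, though that form keeps it double.

In the reactant, C1 is a carbon of the six-membered ring and stands next to the ring nitrogen N3. C1 also carries the azide chain, whose atoms run N5, N6, N2 outward from the ring. As drawn, N6 bears a formal plus and N2 a formal minus. The chain from N3 through C1, N5 and N6 ends at N2, and N3-N2 joins its two ends. The product as drawn holds a new ring of five members, four nitrogens and one carbon, fused to the six-membered ring. N3 has two ring neighbours in the reactant and three in the product, where it and C1 are the atoms shared by the two rings. The formal charges of the azide are gone from the drawn product. The nitrophenyl group stands on the ring carbon opposite N3, with its nitro group meta to the link between the rings, and none of the changing bonds lies in it. No atom enters or leaves: reactant and product are isomers, and one molecule does everything. What the structures cannot give is the height of the barrier on the way from the open azide to the fused ring.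

No structure was relaxed in a solvent: each number there rests on single points at the gas-phase geometries and is set against the gas phase; energies are electronic, at B3LYP-D3(BJ)/def2-SVP, the barrier counted from the minimum at the reactant end of the path; 0.5 kcal/mol or less counts as about the same. The saddle point belongs to the closure of N3-N2. The calculation gives this closure a barrier of 20.8 kcal/mol in the gas phase. In the conductor-like model acetonitrile lowers the barrier by 1.5 kcal/mol and toluene lowers it by 0.8 kcal/mol. In SMD acetonitrile lowers the barrier by 2.3 kcal/mol and toluene lowers it by 1.4 kcal/mol. The two continuum models part most for acetonitrile: SMD gives a barrier 0.8 kcal/mol lower than the conductor-like model. The charges are IAO charges. The labelled atoms are the ring carbon C1, the ring nitrogen N3 and the azide nitrogens N5, N6 and N2, and at them N3-N2 forms, C1-N5 gains double-bond character, N5-N6 drops to a single bond in the Kekulé form and the computed order of N6-N2 goes down. The labelled atoms bear 0.37 e less charge, whatever its sign, at the transition state than at the reactant end of the path. Take 100 steps computed alike whose labelled atoms bear over 0.10 e less charge, signs aside, at the transition state: acetonitrile in the conductor-like model lowers the barrier in 31 of them, leaves it about the same in 36 and raises it in 33; this step is among the 31 with the lower barrier; in SMD acetonitrile lowers this step's barrier.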